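Let us start with the bonds that have to be made and broken, and with this drawing of them: `COC(=O)C[N+:7](=[CH2:5])[O-:2].CC[C:8](C)=[CH2:1]>>CC[C@:8]1(C)[CH2:5][N:7](CC(=O)OC)[O:2][CH2:1]1`. Two new bonds form, C5-C8 and O2-C1. C5-N7 drops to a single bond, and C8-C1 drops to a single bond. The dipole `[CH2:5]=[N+:7]([O-:2])CC(=O)OC` brings C5, N7 and O2, with a formal positive charge on N7 and a formal negative charge on O2. The alkene `[CH2:1]=[C:8](C)CC` brings C8 and C1. C1 is a methylene end, and C8 carries a methyl group and an ethyl group. C5 is a methylene end as well. When we join the ends on the board, O2, N7, C5, C8 and C1 make up a ring of five atoms, as in `CC[C@@:8]1(C)[CH2:1][O:2][N:7](CC(=O)OC)[CH2:5]1`. The formal charges are gone in that drawing, and C8 is bonded to four carbons.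

Now we change one thing. The alkene stays the same throughout, and so do the labels on the reacting atoms. What varies is the group on N7, the middle atom of the dipole. Here are the four dipoles in a row: `[CH2:5]=[N+:7]([O-:2])CC(=O)OC` with the (methoxycarbonyl)methyl group, `[CH2:5]=[N+:7]([O-:2])CC` with the ethyl group, `C=CC[N+:7](=[CH2:5])[O-:2]` with the allyl group and `[CH2:5]=[N+:7]([O-:2])C1CC1` with the cyclopropyl group. One warning for the board: the ethyl group on C8 belongs to the alkene and never changes, and the ethyl member takes its name from the group on N7.

Where does the varied group stand relative to the reacting atoms? The carbon that joins it to N7 is two bonds away from C5 and two bonds away from O2, and it stays outside the new ring. As drawn, we can sort the members by that joining carbon. In the (methoxycarbonyl)methyl, ethyl and allyl groups it is a methylene. In the cyclopropyl group it is a carbon of a three-membered ring, bonded to the two other ring carbons. Among the methylene groups, the difference lies one atom beyond the methylene: an ester carbonyl carbon, a methyl carbon, an alkene carbon. The allyl and (methoxycarbonyl)methyl groups therefore carry a double bond at that distance, and the ethyl group carries none.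

So the questions are open. How high is the climb for each member? Does the cyclopropyl member stand apart from the three methylene groups? Does the double bond beyond the methylene make a difference? And what else moves from member to member along with the barrier? For the energies, here the level is ωB97M-V/def2-TZVP//B3LYP-D3(BJ)/def2-SVP in the gas phase, energies are told in electronic energy and a barrier is measured from the separated molecules, save where something else is named. Each member's transition state is the exo one; the endo paths are not compared here.

We put the (methoxycarbonyl)methyl and ethyl dipoles side by side: the barrier in electronic energy above the separated molecules at ωB97M-V/def2-TZVP//B3LYP-D3(BJ)/def2-SVP in the gas phase for the (methoxycarbonyl)methyl member, 16.3 kcal/mol, and that for the ethyl member, 17.1 kcal/mol, are about the same. Now the allyl and cyclopropyl dipoles: the barrier in electronic energy above the separated molecules at ωB97M-V/def2-TZVP//B3LYP-D3(BJ)/def2-SVP in the gas phase for the allyl member, 18.0 kcal/mol, and that for the cyclopropyl member, 17.6 kcal/mol, are about the same. The spread comes out as a range of 1.7 kcal/mol between the lowest and the highest value of the barrier in electronic energy above the separated molecules at ωB97M-V/def2-TZVP//B3LYP-D3(BJ)/def2-SVP in the gas phase in the series.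

We take one further quantity at a time. Each member ends in a ring of the same five atoms, with the same new bonds, and differs from the others only in what hangs on N7. How much energy comes out of the whole step for each group? In the calculation, in rising order of the reaction energy in electronic energy between the separate, relaxed molecules of the two sides at ωB97M-V/def2-TZVP//B3LYP-D3(BJ)/def2-SVP in the gas phase: the (methoxycarbonyl)methyl member, -35.5 kcal/mol; the allyl member, -31.5 kcal/mol, and the cyclopropyl member, -31.1 kcal/mol, and the ethyl member, -30.5 kcal/mol, about the same.

Now the saddle point, where the five reacting atoms are closing into a ring. For what comes next, by bond order is meant the Wiberg bond order in the IAO basis, at B3LYP-D3(BJ)/def2-SVP. We read the members in the same sequence as the dipoles on the board, and we keep the two new bonds apart.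

Lengths to begin with. The optimised structure of the (methoxycarbonyl)methyl member has lengths of 2.16 Å for C5-C8 and 2.15 Å for O2-C1 at the transition state of the (methoxycarbonyl)methyl member. The ethyl member comes next, with lengths of 2.15 Å for C5-C8 and 2.12 Å for O2-C1 at the transition state of the ethyl member. The allyl member then shows lengths of 2.12 Å for C5-C8 and 2.10 Å for O2-C1 at the transition state of the allyl member. The cyclopropyl member has lengths of 2.11 Å for C5-C8 and 2.12 Å for O2-C1 at the transition state of the cyclopropyl member.

How far has each new bond come in its bond order? For the (methoxycarbonyl)methyl member, C5-C8 stands at 41% of its change in bond order at the transition state of the (methoxycarbonyl)methyl member, and O2-C1 stands at 36% of its change in bond order. Then the ethyl member: C5-C8 stands at 42% of its change in bond order at the transition state of the ethyl member, and O2-C1 stands at 38% of its change in bond order. Then the allyl member: C5-C8 stands at 43% of its change in bond order at the transition state of the allyl member, and O2-C1 stands at 39% of its change in bond order. Then the cyclopropyl member: C5-C8 stands at 45% of its change in bond order at the transition state of the cyclopropyl member, and O2-C1 stands at 39% of its change in bond order.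

Where does each saddle point stand on its path? The transition state of the (methoxycarbonyl)methyl member is early, and the transition state of the ethyl member is central. Of the remaining pair, the transition state of the allyl member is central, and the transition state of the cyclopropyl member is central.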